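Which way round does the sulfonyl azide add across the alkyne that carries a pyridine ring?

Let us start with what the drawings tell us before any energy comes in. The azide is `CS(=O)(=O)[N:7]=[N+:6]=[N-:3]`. Its chain runs N7, N6, N3: the methanesulfonyl group sits on N7, and N3 stands bare at the far end. The alkyne is `c1ccc([C:1]#[CH:2])nc1`. The pyridine ring sits on C1, joined through the ring carbon next to the ring nitrogen, and C2 carries a hydrogen. So each molecule has one substituted end and one bare end, and two bonds must form between them.

That can happen in two ways. One way joins N7 to C2 and N3 to C1, as in `CS(=O)(=O)[N:7]=[N+:6]=[N-:3].c1ccc([C:1]#[CH:2])nc1>>CS(=O)(=O)[n:7]1[n:6][n:3][c:1](-c2ccccn2)[cH:2]1`. We call this the substituted carbon at terminal nitrogen path, and in its product C2 stands between the atoms that bear the two groups. The other way joins N7 to C1 and N3 to C2, as in `CS(=O)(=O)[N:7]=[N+:6]=[N-:3].c1ccc([C:1]#[CH:2])nc1>>CS(=O)(=O)[n:7]1[n:6][n:3][cH:2][c:1]1-c1ccccn1`. This is the substituted carbon at substituted nitrogen path, and in its product the two groups sit on neighbouring ring atoms, N7 and C1.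

Before any calculation, a forecaster looked at these structures and weighed two effects. The forecaster reasoned that the sulfonyl group would make N3 the electrophilic end of the azide. It mistook C2, which the pyridine ring makes the electrophilic end of the alkyne, for the somewhat more nucleophilic end, and reasoned that this pairing would lead to the product with C1 next to N7. The forecaster thought that the electron-poor pyridine ring would polarise the alkyne weakly, and it judged that this electronic preference would be small. The forecaster argued that placing the two groups side by side would carry the larger penalty. It also reasoned that the end of the alkyne bearing the hydrogen would bend more easily than the end bearing the ring. The forecaster expected that the substituted carbon at terminal nitrogen path would have the lower barrier, and it expected a definite gap between the two paths.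

For the comparison, energies are given in electronic energy at ωB97M-V/def2-TZVP//B3LYP-D3(BJ)/def2-SVP in the gas phase and a barrier is counted from the separated molecules, unless something else is named. The blind forecast that the substituted carbon at terminal nitrogen path would have the lower barrier does not hold: the barrier in electronic energy above the separated molecules at ωB97M-V/def2-TZVP//B3LYP-D3(BJ)/def2-SVP in the gas phase on the substituted carbon at terminal nitrogen path, 20.0 kcal/mol, is higher than that on the substituted carbon at substituted nitrogen path, 17.5 kcal/mol. On the size of the separation, the blind forecast of 1.5 kcal/mol for the gap by which the substituted carbon at terminal nitrogen path would lie below the other, both barriers taken in electronic energy above the separated molecules at ωB97M-V/def2-TZVP//B3LYP-D3(BJ)/def2-SVP in the gas phase, came out 4.0 kcal/mol too large.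

Now let us walk along each path to its transition state, where the reacting atoms form a ring of five atoms. Here, bond orders are Wiberg bond orders in the IAO basis, at B3LYP-D3(BJ)/def2-SVP.

Begin with the pair N7-C2 and N3-C1. The optimised structure has lengths of 2.09 Å for N7-C2 and 2.27 Å for N3-C1 at the transition state of the substituted carbon at terminal nitrogen path. In terms of bond order, N7-C2 has covered 26% of the way to its product bond order, and N3-C1 has covered 21% of the way to its product bond order. N7-C2 and N3-C1 are about equally far along at the transition state of the substituted carbon at terminal nitrogen path.

Turn next to the pair N7-C1 and N3-C2. Here the saddle point has lengths of 2.25 Å for N7-C1 and 2.08 Å for N3-C2 at the transition state of the substituted carbon at substituted nitrogen path. Again in terms of bond order, N7-C1 has covered 19% of the way to its product bond order, and N3-C2 has covered 27% of the way to its product bond order. Looking at the two saddle points as positions on their paths, the transition state is early in both paths.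

Now put the two barriers side by side. The barrier in electronic energy above the separated molecules at ωB97M-V/def2-TZVP//B3LYP-D3(BJ)/def2-SVP in the gas phase of the substituted carbon at terminal nitrogen path lies 2.5 kcal/mol above that of the substituted carbon at substituted nitrogen path. The substituted carbon at substituted nitrogen path is favoured over the substituted carbon at terminal nitrogen path, of the paths computed.

What about the far end of each path, the two products? The reaction energy in electronic energy between the separate, relaxed molecules of the two sides at ωB97M-V/def2-TZVP//B3LYP-D3(BJ)/def2-SVP in the gas phase on the substituted carbon at terminal nitrogen path, -70.9 kcal/mol, is lower than that on the substituted carbon at substituted nitrogen path, -66.4 kcal/mol.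

And how far does the picture of the barriers hang on the method? The barrier in electronic energy above the separated molecules at B3LYP-D3(BJ)/def2-SVP in the gas phase on the substituted carbon at substituted nitrogen path, 9.5 kcal/mol, is lower than that on the substituted carbon at terminal nitrogen path, 14.7 kcal/mol.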